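`O=[S@@:7](Cc1ccccc1)[O:8][CH2:9][CH:5]=[CH2:1]>>O=[S@:7](Cc1ccccc1)([CH2:1][CH:5]=[CH2:9])=[O:8]`

`COC(=O)c1ccc([S@@:7](=O)[O:8][CH2:9][CH:5]=[CH2:1])cc1>>COC(=O)c1ccc([S@:7](=O)([CH2:1][CH:5]=[CH2:9])=[O:8])cc1`

As drawn, from left to right, either reaction is a [2,3] rearrangement of an allyl sulfinate to an allyl sulfone.

The one change in constitution between the two structures is the group on S7: a benzyl group in the benzyl member, a 4-(methoxycarbonyl)phenyl group in the 4-(methoxycarbonyl)phenyl member. Everything else is drawn alike, except that the two reactants have opposite configurations at S7, which does not affect the barriers. In the benzyl member a methylene carbon joins S7 to a phenyl ring. In the 4-(methoxycarbonyl)phenyl member a ring carbon is bonded straight to S7, and the methyl ester sits on the ring carbon opposite it. Either way the group is attached to a reacting atom: S7 takes on a new bond. The rest of the group holds no reacting atom.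

Each reactant is an allyl sulfinate. S7 carries a doubly bonded oxygen, the varied group and O8. O8 leads into the allyl chain, with C9 as its methylene, C5 in the middle and C1 as the terminal alkene carbon. In both reactions C1-S7 forms and C9-O8 breaks. C1-C5 drops to a single bond, C5-C9 rises to a double bond, and O8-S7 rises to a double bond. S7, O8, C9, C5 and C1 make a ring of five atoms at the transition state. Each product is an allyl sulfone: S7 holds two doubly bonded oxygens and the varied group, and the allyl chain is attached through C1, with C9 as the terminal alkene carbon.

Both kinds of energy are asked on one set of geometries, optimised at B3LYP-D3(BJ)/def2-SVP, with the harmonic frequencies from there; the two barriers have one kind of zero: the reactant at its lowest located minimum; every barrier below is computed at B3LYP-D3(BJ)/def2-SVP in the gas phase; two barriers that lie 1.0 kcal/mol or less apart count as too close to call; for the free energies every molecule counts as an ideal gas at 1 atm and 298.15 K.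

In electronic energy the calculation gives 34.2 kcal/mol for the benzyl member and 35.0 kcal/mol for the 4-(methoxycarbonyl)phenyl member: the two lie 0.8 kcal/mol apart, too close to call.

In free energy, the benzyl member has a barrier of 33.9 kcal/mol and the 4-(methoxycarbonyl)phenyl member one of 35.1 kcal/mol; the benzyl member's is the lower by 1.2 kcal/mol.

The change from electronic energy to free energy moves the benzyl member's barrier by -0.3 kcal/mol and the 4-(methoxycarbonyl)phenyl member's by +0.1 kcal/mol: the gap (the 4-(methoxycarbonyl)phenyl member's barrier less the benzyl member's) goes from +0.8 kcal/mol to +1.2 kcal/mol and so moves by 0.4 kcal/mol.

Over 97 counted pairs, made of 65 reactions of this class, the median size of a barrier's move is 0.5 kcal/mol, that of a gap's move 0.7 kcal/mol; 1.4 kcal/mol or less holds for eight of ten gaps; where the gap is called in electronic energy, in 66 pairs, the order holds in free energy in 44, turns in none and is too close to call in 22; the count holds this pair too.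

If a further pair of this class is in question, the gap in free energy is usually found within 1.4 kcal/mol of the gap in electronic energy; the barriers themselves move no further in this class: 0.5 kcal/mol in the median against 0.7 kcal/mol; these numbers are on the change of the kind of energy alone, not on how true the harmonic treatment is.

The gap of this pair moves by 0.4 kcal/mol, which lies within the 1.4 kcal/mol of eight in ten; the order of the two is too close to call in electronic energy and called in free energy, with the benzyl member the lower.

How often such an estimate holds was counted on some computed cases of the class; for further cases it may hold less often.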